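The question is which bonds change when the diene and the alkene of this one molecule react with each other, which rings result, and how high the barrier of the step is.

The reaction as drawn is `COC(=O)N[C:6](COC/[CH:3]=[CH:5]/[CH:7]=[CH2:2])=[CH2:4]>>COC(=O)N[C@:6]12COC[C@H:3]1[CH:5]=[CH:7][CH2:2][CH2:4]2`. On the reactant side, C6 carries three groups: the nitrogen of a methyl carbamate, a methylene group on the way to the ether oxygen, and the bare methylene end C4, joined to C6 by a double bond. From that ether oxygen a second methylene group leads on to C3. C3 opens a chain of four carbons, C3, C5, C7 and C2, drawn with alternating double and single bonds, and this chain is the diene. It ends in the bare methylene C2. The alkene and the diene are therefore tied by a tether of three atoms, carbon, oxygen and carbon, which runs from C6 to C3. The substituted ends of the two partners, C6 and C3, carry this tether, and the unsubstituted ends, C4 and C2, carry only hydrogen.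

This is an intramolecular Diels-Alder step, and the ends of the diene meet the ends of the alkene. Two new bonds form, C3-C6 and C2-C4. C3-C6 closes a five-membered ring of C3, C6, a methylene group, the oxygen and the other methylene group. C2-C4 closes a six-membered ring of carbon atoms: C3, C5, C7, C2, C4 and C6. The two rings of the product, `COC(=O)N[C@@:6]12[CH2:4][CH2:2][CH:7]=[CH:5][C@@H:3]1COC2`, share C3-C6. Three double bonds go into the step and one comes out of it, between C5 and C7 in the six-membered ring. In the product C6 carries the carbamate nitrogen and no hydrogen, and C3 keeps its one hydrogen; both are stereocentres as drawn.

Each number in a solvent rests on single points at the gas-phase geometries, in electronic energy at B3LYP-D3(BJ)/def2-SVP, and is set against the gas phase; the barrier is counted from the minimum at the reactant end of the path; up to 0.5 kcal/mol counts as about the same. For this step the calculation gives a barrier of 18.4 kcal/mol in the gas phase. In the conductor-like model acetonitrile raises the barrier by 0.9 kcal/mol and toluene raises it by 0.4 kcal/mol: the second counts as about the same as in the gas phase. In SMD acetonitrile raises the barrier by 0.7 kcal/mol and toluene leaves it unchanged to the tenth of a kcal/mol: the second counts as about the same as in the gas phase. Which of the two continuum models is used, the conductor-like one or SMD, moves the barrier by no more than 0.5 kcal/mol for either solvent. By charge is meant the IAO charge. The labelled atoms are the four diene carbons C3, C5, C7 and C2 and the two alkene carbons C6 and C4; at them C2-C4 and C3-C6 form, C7-C5 rises to a double bond, and C2-C7, C5-C3 and C4-C6 drop to single bonds. The labelled atoms bear about as much charge, whatever its sign, at the transition state as at the reactant end of the path. In every 100 steps computed alike whose labelled atoms bear about as much charge, signs aside, at the transition state, acetonitrile in the conductor-like model lowers the barrier in 51, raises it in 16 and leaves it about the same in 33: this step belongs to the 16 with the higher barrier; in SMD acetonitrile raises this step's barrier.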